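In the imine `C/[N:3]=[CH:2]/CC1CCC1`, N3 carries a methyl group and C2 carries one hydrogen and a methylene group, and that methylene group leads to a cyclobutane ring. C2-N3 is drawn as a double bond. The partner, the amine borane `[BH3-:1][NH3+:7]`, has three hydrogens on B1 and three on N7, with a formal negative charge on B1 and a formal positive charge on N7. H7 is one of the hydrogens on N7, and H1 is one of those on B1. The reaction as drawn is `[BH3-:1][NH3+:7].C/[N:3]=[CH:2]/CC1CCC1>>[BH2:1][NH2:7].C[NH:3][CH2:2]CC1CCC1`.

The step drawn here, read from left to right, is a transfer of two hydrogens from an amine borane to an imine.

Two new bonds stand on the product side: H7-N3 at the nitrogen of the former imine, and H1-C2 at its carbon. Two bonds are gone: H7-N7 from the nitrogen of the amine borane, and B1-H1 from its boron. C2-N3 drops to a single bond. The product from the imine is the secondary amine `CNCCC1CCC1`. The product from the amine borane is `[BH2:1][NH2:7]`, with two hydrogens on B1, two on N7 and no formal charge on either atom.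

The geometries, the harmonic frequencies and the energies all come from one level, B3LYP-D3(BJ)/def2-SVP in the gas phase; a reaction energy here is the product side's energy less the reactant side's, taken between the separate, relaxed molecules of the two sides; the class is one in which two molecules become two others. This step has an electronic reaction energy of -27.3 kcal/mol; with zero-point energy it stands at -25.4 kcal/mol: a correction of +1.9 kcal/mol. Zero-point energy is what vibrations hold even at absolute zero: the correction is the product side's zero-point energy less the reactant side's. Class aside, over 2,071 computed steps in which two molecules become two others, none larger than 23 non-hydrogen atoms, the corrections have their median at +1.2 kcal/mol; -0.2 kcal/mol to +1.8 kcal/mol holds four in five; for a step whose class is not counted, that gives: electronic reaction energy plus 1.2 kcal/mol, margin 1.4 kcal/mol. A step run backwards has the opposite correction, though, so that estimate holds only for steps like those counted. Within the class, over 127 counted steps, the correction has its median at +1.7 kcal/mol; +1.3 kcal/mol to +2.1 kcal/mol holds four of five; this step's own correction lies inside that range. The reaction energy with zero-point energy of a further step of this class is estimated by its electronic reaction energy plus 1.7 kcal/mol, the margin being 0.4 kcal/mol (how far that range reaches from its median); neither margin says how accurate a reaction energy is at this level: each measures the spread of the correction. For this step the coarser estimate is -26.1 kcal/mol, the computed value -25.4 kcal/mol: 0.7 kcal/mol away, inside the coarser rule's margin of 1.4 kcal/mol. The class's rule, worked likewise: -27.3 kcal/mol plus 1.7 kcal/mol gives -25.6 kcal/mol, 0.2 kcal/mol from the computed -25.4 kcal/mol, inside the class's margin of 0.4 kcal/mol; of the two the class's rule lands nearer.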